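Which bonds have to be made and broken in `c1ccc([C:6]#[N+:7][N-:5][C:1](C2CC2)=[CH2:4])cc1>>c1ccc([C:6]2=[N:7][N:5]=[C:1](C3CC3)[CH2:4]2)cc1`? One bond forms, C6-C4, and none breaks as drawn. C6 bears the phenyl group, C1 bears the cyclopropyl group, and C4 is the methylene end. The drawing changes elsewhere too: C1-C4 drops to a single bond, N5-C1 rises to a double bond, and C6-N7, drawn triple on the left, is drawn double on the right. The reactant carries a formal positive charge on N7 and a formal negative charge on N5. The product carries no formal charges, and its five-membered ring holds both nitrogens. As drawn, from left to right, this step is a 1,5-electrocyclisation of an N-vinyl nitrile imine.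

How high is the saddle point above the reactant? And is that height one number or several? Before any value means anything, its terms have to be fixed: unless something else is named, an energy here is an electronic energy at ωB97M-V/def2-TZVP on geometries from B3LYP-D3(BJ)/def2-SVP in the gas phase, and a barrier is counted from the reactant at its lowest located minimum. On those terms the step has a barrier of 13.1 kcal/mol in electronic energy above the reactant at its lowest located minimum at ωB97M-V/def2-TZVP//B3LYP-D3(BJ)/def2-SVP in the gas phase.

That is a bare electronic energy, so what happens when the vibrations enter? Adding the zero-point term, the calculation arrives at a barrier of 12.5 kcal/mol in electronic energy with zero-point energy above the reactant at its lowest located minimum at ωB97M-V/def2-TZVP//B3LYP-D3(BJ)/def2-SVP in the gas phase.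

What does the enthalpy of activation add? The enthalpy of activation is the enthalpy of the saddle point minus that of the reactant, the heat needed at constant pressure to take a mole of reactant to the saddle point. For this step the computed value is a barrier of 11.8 kcal/mol in enthalpy above the reactant at its lowest located minimum at ωB97M-V/def2-TZVP//B3LYP-D3(BJ)/def2-SVP in the gas phase. Read as a shift, going from electronic energy to enthalpy at B3LYP-D3(BJ)/def2-SVP in the gas phase lowers the barrier, counted from the reactant at its lowest located minimum, by 1.3 kcal/mol.

Free energy comes next, and it brings choices that have to be named. The harmonic treatment yields a barrier of 13.9 kcal/mol in free energy (harmonic, 1 atm) above the reactant at its lowest located minimum at ωB97M-V/def2-TZVP//B3LYP-D3(BJ)/def2-SVP in the gas phase. As a shift, going from electronic energy to free energy (harmonic, 1 atm) at B3LYP-D3(BJ)/def2-SVP in the gas phase moves the barrier, counted from the reactant at its lowest located minimum, by 0.8 kcal/mol, which counts as about the same. What of the low modes? Treating them after Grimme, the calculation reaches a barrier of 13.4 kcal/mol in free energy (low modes after Grimme, 1 atm) above the reactant at its lowest located minimum at ωB97M-V/def2-TZVP//B3LYP-D3(BJ)/def2-SVP in the gas phase.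

One choice remains, the standard state. The harmonic treatment there comes to a barrier of 13.9 kcal/mol in free energy (harmonic, 1 M) above the reactant at its lowest located minimum at ωB97M-V/def2-TZVP//B3LYP-D3(BJ)/def2-SVP in the gas phase. The treatment after Grimme comes to a barrier of 13.4 kcal/mol in free energy (low modes after Grimme, 1 M) above the reactant at its lowest located minimum at ωB97M-V/def2-TZVP//B3LYP-D3(BJ)/def2-SVP in the gas phase.

Now keep the geometries and ask what the electronic method itself contributes. With the saddle point and the minima on both sides kept as optimised at B3LYP-D3(BJ)/def2-SVP, the barrier in electronic energy above the reactant at its lowest located minimum in the gas phase comes to 16.5 kcal/mol at B3LYP-D3(BJ)/def2-SVP, 13.6 kcal/mol at B3LYP-D3(BJ)/6-31G(d), 14.4 kcal/mol at ωB97X-D/6-311+G(d,p) and 13.1 kcal/mol at ωB97M-V/def2-TZVP. How far does each of two of these stand from the method that made the geometries? Set against B3LYP-D3(BJ)/def2-SVP, B3LYP-D3(BJ)/6-31G(d)//B3LYP-D3(BJ)/def2-SVP lowers the barrier, counted from the reactant at its lowest located minimum, by 2.9 kcal/mol, both in electronic energy in the gas phase. Set against B3LYP-D3(BJ)/def2-SVP, ωB97X-D/6-311+G(d,p)//B3LYP-D3(BJ)/def2-SVP lowers the barrier, counted from the reactant at its lowest located minimum, by 2.1 kcal/mol, both in electronic energy in the gas phase.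

Where does the step lead, once C6-C4 has closed the ring?

The step shows a reaction energy in electronic energy between the minima at the two ends of the path at ωB97M-V/def2-TZVP//B3LYP-D3(BJ)/def2-SVP in the gas phase that comes to -51.7 kcal/mol.

It also shows a reaction energy in electronic energy between the minima at the two ends of the path at B3LYP-D3(BJ)/def2-SVP in the gas phase that comes to -40.4 kcal/mol.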